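What path does the reaction `C=[CH:4]C.C/[CH:9]=[N:5]\O>>C=[C:4](C)[C@@H:9](C)[NH:5]O` follow, how high is its barrier, and where on that path does the transition state lie?

In the alkene `C=[CH:4]C`, C4 is the inner alkene carbon: it bears a methyl group and H4, and its double bond leads to a methylene end. In `C/[CH:9]=[N:5]\O`, C9 bears a methyl group and is double-bonded to N5, and N5 bears the hydroxyl group. The drawn product `C=[C:4](C)[C@@H:9](C)[NH:5]O` shows what must change: C9-C4 forms, N5-H4 forms, C4-H4 breaks, and C9-N5 drops to a single bond. The atoms C4, H4, N5 and C9 make up a ring of four atoms at the transition state.

From these structures the forecaster reasoned that a transfer through this ring would be geometrically cramped and electronically poorly matched. It expected a barrier beyond those of typical pericyclic steps. The forecaster reasoned that C9-C4 would form first and would build positive character on C4. It expected that character to weaken C4-H4 before N5 came close enough to accept H4. The forecaster argued that N5-H4 would close only as H4 passed the midpoint. It inferred that the path should run in two stages around one late transition state: carbon-carbon bond formation and then hydrogen transfer.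

The level is B3LYP-D3(BJ)/def2-SVP in the gas phase and the energies are given in electronic energy, unless something else is named; a barrier is counted from the complex of the two partners. The charges are IAO charges and the bond orders are of Wiberg's kind, in the IAO basis.

Take the contact between C9 and C4: 25% into the stretch of the path in which the bonds change, the electronic energy at B3LYP-D3(BJ)/def2-SVP in the gas phase stands at 60.7 kcal/mol above the complex of the two partners; C9-C4 is 2.15 Å long (bond order 0.09), N5-H4 is 1.80 Å long (0.01), C4-H4 is 1.06 Å long (0.76).

Where does the transition state lie? The transition state lies at 52% of the stretch of the path in which the bonds change. Look at the ring of C4, H4, N5 and C9 there: 52% into the stretch of the path in which the bonds change, the electronic energy at B3LYP-D3(BJ)/def2-SVP in the gas phase stands at 90.2 kcal/mol above the complex of the two partners; C9-C4 is 2.05 Å long (bond order 0.36), N5-H4 is 1.41 Å long (0.27), C4-H4 is 1.45 Å long (0.25). At the transition state, C4-H4 is further along than C9-C4, and at the transition state, N5-H4 is less advanced than C4-H4. The blind forecast that the transition state would be late does not hold: judged by how far the bond changes have come at the transition state, 47% on average (under 40% early, over 60% late), the transition state is central; the per cent of the stretch says where it lies on the way, which is another measure.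

How high is the barrier? The calculation gives a 91.8 kcal/mol barrier in electronic energy above the complex of the two partners at ωB97M-V/def2-TZVP//B3LYP-D3(BJ)/def2-SVP in the gas phase. The path's own profile has a 90.2 kcal/mol barrier in electronic energy above the complex of the two partners at B3LYP-D3(BJ)/def2-SVP in the gas phase. The blind forecast of 55.0 kcal/mol for the barrier in electronic energy above the complex of the two partners at B3LYP-D3(BJ)/def2-SVP in the gas phase was 35.2 kcal/mol too low.

Do the bonds change together or one after the other? The blind forecast that C4-H4 would change before N5-H4 along the path stays open: the calculation does not settle it. Each bond has its own midpoint: C4-H4 reaches half of its change at 43% of the stretch of the path in which the bonds change, N5-H4 reaches half of its change at 58% of that stretch, and C9-C4 reaches half of its change at 57% of that stretch. On the shape of the path, the blind forecast that the path would run in two stages does not hold: the path runs in one stage.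

Now turn to N5 and H4: 92% into the stretch of the path in which the bonds change, the electronic energy at B3LYP-D3(BJ)/def2-SVP in the gas phase stands at 34.8 kcal/mol above the complex of the two partners; C9-C4 is 1.95 Å long (bond order 0.84), N5-H4 is 1.02 Å long (0.88), C4-H4 is 2.17 Å long (0.01). The point at 92% of that stretch is not the path's end: its energy stands 40.9 kcal/mol above the minimum at the product end of the path. The step has a reaction energy in electronic energy between the minima at the two ends of the path at B3LYP-D3(BJ)/def2-SVP in the gas phase that comes to -6.1 kcal/mol.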